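Bonds to be made and broken in `CC(C)(C)O[C:3]1=[CH:4][C:2](=[O:9])[C:10](=[O:8])[N:5]1C>>CC(C)(C)O/[C:3](=[N:5]\C)[CH:4]=[C:2]=[O:9].[C-:10]#[O+:8]`: N5-C10 and C10-C2 have to break, and the remaining changes sit on bonds already drawn. As drawn, from left to right, this step is a loss of carbon monoxide from a pyrrole-2,3-dione to an imidoylketene.

The reactant is a five-membered ring of N5, C10, C2, C4 and C3. N5 carries a methyl group and is bonded to C10 and C3. C10 bears O8 as a carbonyl oxygen, so N5-C10 is an amide bond. C2 bears O9 as a second carbonyl oxygen, and C10-C2 joins the two carbonyl carbons directly. C3 carries the tert-butoxy group through its oxygen and has a double bond to C4, and C4 bears one hydrogen.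

Breaking N5-C10 and C10-C2 takes C10 out of the ring with nothing attached but O8. That pair leaves as carbon monoxide, and C10-O8, a double bond in the reactant, is drawn there as a triple bond. N5 is left with two neighbours, its methyl carbon and C3, and N5-C3 rises to a double bond, so C3 is now an imine carbon that still bears the tert-butoxy group. C4-C3 drops to a single bond and C2-C4 rises to a double bond, so C2 now has double bonds to both C4 and O9, which makes up the ketene unit, and C4 keeps its hydrogen. The ring is gone and the organic product is an open chain. The tert-butyl carbons and the methyl carbon take no part in any of these bond changes.

B3LYP-D3(BJ)/def2-SVP for energies, geometries and harmonic frequencies alike, an ideal gas at 298.15 K and 1 atm; in this class one molecule passes through the saddle point, and barriers count from the reactant at its lowest located minimum. From electronic to Gibbs free energy a barrier adds three changes: zero-point energy, thermal enthalpy, and entropy times minus the temperature. The barrier goes from 47.0 kcal/mol in electronic energy to 41.4 kcal/mol in free energy: by -5.6 kcal/mol. By itself the entropy term is -2.8 kcal/mol: on one molecule's way to the saddle point, translation and nearly all rotation stay as they were. Over 176 counted reactions of the class: a median of -4.8 kcal/mol, -5.5 kcal/mol to -4.2 kcal/mol for four in five; here it lies under that range. Among these reactions a correction of -4.8 kcal/mol brought the electronic barrier to the one in free energy, within a margin of 0.7 kcal/mol, in at least four cases in five. Here: 47.0 kcal/mol less 4.8 kcal/mol leaves 42.2 kcal/mol, against 41.4 kcal/mol computed: 0.8 kcal/mol apart, outside the margin.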